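A: Start at the reactant end, with every bond as drawn. The molecule is `C[C:1](O)([O:4][CH2:8][CH3:9])[NH2:3]`. C1 carries a methyl group, a hydroxyl group, the amino nitrogen N3 and the ethoxy oxygen O4. From O4 the chain runs on to C8 and then to the methyl carbon C9.

B: And the products?

A: Three of them: `[H]/[N:3]=[C:1](/C)O`, `[O:4]=[CH2:8]` and `[CH4:9]`. Reading the labels across, C1-O4 breaks, C8-C9 breaks and N3-H3 breaks, while C9-H3 forms. In the drawings C1-N3 rises to a double bond, and C8-O4 rises to a double bond as well.

B: Then the reacting atoms close a loop: C1, O4, C8, C9, H3, N3 and back to C1. A ring of six atoms at the transition state.

A: Yes. That leaves open questions. Does the hydrogen leave N3 as it arrives at C9, or do the two events come apart? Where on the path does the transition state lie? How high is the barrier?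

B: Before any figure, say what the quantities mean.

A: For the bonding analysis, the charges are IAO charges and the bond orders are of Wiberg's kind, in the IAO basis. For the energies, barriers are counted from the minimum at the reactant end of the path; unless something else is named they are given in electronic energy, in the gas phase, at B3LYP-D3(BJ)/def2-SVP.

B: Fine. Pick a point on the way up and look at the ethoxy side and at H3.

A: There, 25% into the stretch of the path in which the bonds change, the electronic energy at B3LYP-D3(BJ)/def2-SVP in the gas phase stands at 42.1 kcal/mol above the minimum at the reactant end of the path; C9-H3 is 1.89 Å long (bond order 0.03), N3-H3 is 1.01 Å long (0.86), C1-O4 is 1.89 Å long (0.53), C8-C9 is 1.80 Å long (0.90).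

B: Next I want the hydrogen. What does the path say about its two bonds?

A: In the calculation, along the path N3-H3 and C9-H3 change together. In detail, N3-H3 is half changed at 70% of the stretch of the path in which the bonds change, and C9-H3 is half changed at 71% of that stretch.

B: And the carbon-oxygen bond at C1 against that transfer?

A: On that, along the path C1-O4 changes before C9-H3.

B: Is there a resting place anywhere between these events?

A: The path runs in one stage.

B: Where is the top?

A: As computed, the transition state lies at 65% of the stretch of the path in which the bonds change.

B: Now the height.

A: The path's own summit corresponds to a barrier of 68.5 kcal/mol in electronic energy above the minimum at the reactant end of the path at B3LYP-D3(BJ)/def2-SVP in the gas phase. A single-point energy on the same geometries yields a barrier of 76.0 kcal/mol in electronic energy above the minimum at the reactant end of the path at ωB97M-V/def2-TZVP//B3LYP-D3(BJ)/def2-SVP in the gas phase.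

B: Then go to the product end. I want to see the three fragments there: the distance from C1 to O4, the gap between C8 and C9, and which atom holds H3.

A: At that end, 99% into the stretch of the path in which the bonds change, the electronic energy at B3LYP-D3(BJ)/def2-SVP in the gas phase stands at 37.3 kcal/mol above the minimum at the reactant end of the path; C9-H3 is 1.09 Å long (bond order 0.87), N3-H3 is 1.86 Å long (0.06), C1-O4 is 2.37 Å long (0.03), C8-C9 is 2.56 Å long (0.04).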